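`Cc1ccc(/[CH:8]=[CH:2]\[CH2:9][O:1][CH:6]=[CH2:4])cc1`

Six atoms make up the ring in which every bond change of this rearrangement takes place: O1, C6, C4, C8, C2 and C9. In the reactant `Cc1ccc(/[CH:8]=[CH:2]\[CH2:9][O:1][CH:6]=[CH2:4])cc1` five of the six links of that ring are already drawn as bonds. O1 is joined to the allylic methylene carbon C9 on one side and to the vinyl carbon C6 on the other, C6 carries the terminal methylene carbon C4, and C9 is attached to C2, whose double-bond partner C8 bears the tolyl ring. The open link lies between C4 and C8. In the product `Cc1ccc([C@H:8]([CH2:4][CH:6]=[O:1])[CH:2]=[CH2:9])cc1` that link is closed and the link between O1 and C9 is open.

Read from the drawings, the changes are these. C4-C8 forms. O1-C9 breaks. C6-O1 rises to a double bond, giving the aldehyde, and C9-C2 rises to a double bond, giving the new vinyl group. C4-C6 drops to a single bond, and C2-C8 drops to a single bond. C8 becomes a stereocentre that carries the tolyl ring, the vinyl group and the chain ending in the aldehyde. At the transition state the six reacting atoms form a ring in a chair shape.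

The drawings leave several things open. Where on the path does the transition state lie? How high is the barrier? Do the forming bond and the breaking bond change together or one after the other? The discussion below is limited to what the computed path shows for this one case.

Two conventions are needed to follow the path: charges are IAO charges and bond orders are Wiberg bond orders in the IAO basis, and unless something else is named, an energy here is an electronic energy at B3LYP-D3(BJ)/def2-SVP in the gas phase, and a barrier is counted from the minimum at the reactant end of the path.

Near the reactant end of the stretch, the things to look at are the distance between the two carbon termini and the state of the ether link at the allylic carbon: 4% into the stretch of the path in which the bonds change, the electronic energy at B3LYP-D3(BJ)/def2-SVP in the gas phase stands at 14.4 kcal/mol above the minimum at the reactant end of the path; C4-C8 is 2.73 Å long (bond order 0.04), O1-C9 is 1.51 Å long (0.86).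

The next thing to locate is the top of the profile. In the calculation, the transition state lies at 41% of the stretch of the path in which the bonds change. The climb to it comes out as a 27.9 kcal/mol barrier in electronic energy above the minimum at the reactant end of the path at B3LYP-D3(BJ)/def2-SVP in the gas phase. A single-point energy on the same geometries yields a 34.0 kcal/mol barrier in electronic energy above the minimum at the reactant end of the path at ωB97M-V/def2-TZVP//B3LYP-D3(BJ)/def2-SVP in the gas phase.

At the product end the same two contacts are examined again, now with the carbon termini joined and the oxygen atom part of a carbonyl group: 100% into the stretch of the path in which the bonds change, the electronic energy at B3LYP-D3(BJ)/def2-SVP in the gas phase stands at 0.5 kcal/mol above the minimum at the reactant end of the path; C4-C8 is 1.66 Å long (bond order 0.90), O1-C9 is 2.49 Å long (0.03).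

What remains is the question of sequence, and here along the path C4-C8 lags behind O1-C9.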